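`CC/[CH:1]=[N+:9](/C)[CH2-:8].CO/[CH:6]=[CH:3]/C>>CC[C@H:1]1[N:9](C)[CH2:8][C@@H:6](OC)[C@@H:3]1C`

`C[N+:9](=[CH2:1])[CH2-:8].CO/[CH:6]=[CH:3]/C>>CO[C@@H:6]1[CH2:8][N:9](C)[CH2:1][C@H:3]1C`

One class holds both reactions shown: taken from left to right as drawn, either one is a 1,3-dipolar cycloaddition of an azomethine ylide to an alkene.

The two members differ at C1 alone: the ethyl member carries an ethyl group there, and the hydrogen member carries a hydrogen atom in its place. On the left-hand side of each reaction stand two molecules. One is the ylide, with the chain of C1, N9 and C8, a double bond between C1 and N9, a formal positive charge on N9, which bears a methyl group, and a formal negative charge on C8. The other, in both members, is the alkene, with its double bond between C3 and C6, a methyl group on C3 and a methoxy group on C6. On the right-hand side of each stands one neutral molecule, a saturated ring of five atoms, four carbons and one nitrogen, in the sequence N9, C1, C3, C6, C8. Two bonds form in both reactions: C1-C3 and C8-C6. C1-N9 drops to a single bond, C3-C6 drops to a single bond, and the formal charges on N9 and C8 are gone. The varied group sits directly on C1 on both sides: on the ylide carbon at the left, on the ring carbon joined to N9 and C3 at the right.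

Gas phase and electronic energy are common to the four reaction energies; structures are not part of the comparison: reactants and products are those optimised at B3LYP-D3(BJ)/def2-SVP for both levels; which member has the lower, that is the more negative, reaction energy is said only for differences above 1.0 kcal/mol; right-hand side less left-hand side, taken between the separate, relaxed molecules of the two sides: that is either member's reaction energy.

The reaction energies at M06-2X/def2-TZVP are -62.1 kcal/mol (the ethyl member) and -66.2 kcal/mol (the hydrogen member), so that the hydrogen member lies 4.1 kcal/mol lower.

Taken at ωB97M-V/def2-TZVP, the reaction energy is -67.1 kcal/mol in the ethyl member's case and -70.5 kcal/mol in the hydrogen member's; the hydrogen member's reaction energy is the lower of the two, by 3.4 kcal/mol.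

The hydrogen member's reaction energy less the ethyl member's equals the energy of an exchange on paper, in which the hydrogen member's reaction runs forwards and the ethyl member's backwards.

The step from M06-2X/def2-TZVP to ωB97M-V/def2-TZVP changes the reaction energy of the ethyl member by -5.0 kcal/mol and that of the hydrogen member by -4.3 kcal/mol; the difference was -4.1 kcal/mol and becomes -3.4 kcal/mol: a change of 0.7 kcal/mol.

In this class, where 603 pairs of 487 reactions are counted, by size, reaction energies shift by 4.4 kcal/mol in the median and differences change by 0.3 kcal/mol; eight in ten differences change by no more than 0.7 kcal/mol; for the 473 pairs that can be ranked at M06-2X/def2-TZVP, the ranking at ωB97M-V/def2-TZVP is the same in 445, reversed in none and too close to call in 28; this pair is one of the pairs counted for the class.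

If a further pair from the class is to be judged, the difference at M06-2X/def2-TZVP is kept as the estimate at ωB97M-V/def2-TZVP, with 0.7 kcal/mol either way covering eight cases out of ten; of the 473 ranked pairs the ranking survives in 445; a difference changes by 0.3 kcal/mol in the median, a reaction energy on its own shifts by 4.4 kcal/mol: at least twice as much; the counts compare one setting with the other and give no verdict on either level.

In this pair the difference changes by 0.7 kcal/mol, within the rule's 0.7 kcal/mol; at M06-2X/def2-TZVP as at ωB97M-V/def2-TZVP, the lower reaction energy belongs to the hydrogen member.

How often such an estimate holds was counted on some computed cases of the class; for further cases it may hold less often.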